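In the reaction `C/[CH:1]=[C:4](\N)[CH3:6].C/[N:9]=[CH:3]/C>>C[NH:9][CH:3](C)[CH:1](C)[C:4](N)=[CH2:6]`, an amino group and the methyl carbon C6 sit on C4 of the enamine `C/[CH:1]=[C:4](/[CH3:6])N`, and C4 is double-bonded to C1, which bears a methyl group and a hydrogen. H6 is one of the three hydrogens on C6. The imine `C/[CH:3]=[N:9]/C` has its double bond between C3 and N9; C3 bears a methyl group and a hydrogen, and N9 bears a methyl group. Both molecules are open chains with no formal charge on any atom. By its class are meant the steps of two public data sets, computed anew, that share its pattern of bonds formed, broken and changed in order between the same elements. In this step two bonds form, C3-C1 and N9-H6, and one breaks, C6-H6. Three further bonds change in order: C4-C1 drops to a single bond, C6-C4 rises to a double bond, and C3-N9 drops to a single bond. The new C3-C1 bond joins the imine carbon to the alkene carbon that lacks the amino group. At the saddle point the reacting atoms C1, C3, N9, H6, C6 and C4 form a ring of six atoms. The product `[CH2:6]=[C:4](N)[CH:1](C)[CH:3](C)[NH:9]C` is again an open chain, with a new carbon-carbon link between C1 and C3. Each of these two carbons now bears four different groups. N9 has become an amine nitrogen carrying the former H6 and its methyl group, and C4 carries the amino group and a methylene end.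
Both barriers are electronic energies in the gas phase, counted from the separated molecules, on geometries from B3LYP-D3(BJ)/def2-SVP. This step's barrier is 29.2 kcal/mol at M06-2X/def2-TZVP and 30.3 kcal/mol at ωB97M-V/def2-TZVP: it moves by +1.1 kcal/mol. Eight of ten of the 52 steps of its class computed alike show a move between +0.3 kcal/mol and +2.1 kcal/mol, with a median of +1.4 kcal/mol: this step lies inside that span. In eight of ten or more of these steps the class's median, added to the barrier at M06-2X/def2-TZVP, gave the barrier at ωB97M-V/def2-TZVP to within 1.1 kcal/mol: on a next step of the class computed alike allow for that much. For this step the sum is 30.6 kcal/mol and the barrier at ωB97M-V/def2-TZVP 30.3 kcal/mol: 0.3 kcal/mol apart, within the allowance; taken as it is, the barrier at M06-2X/def2-TZVP misses that at ωB97M-V/def2-TZVP by 1.1 kcal/mol; this step is one of the 52 steps counted.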